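Student: How high is the barrier of this cycloaddition, and what do other levels of theory give for it?

Tutor: Start with the bonds. In `FC(F)(F)[C:6]([CH:2]=[CH2:4])=[CH2:5].N#C/[CH:3]=[CH:8]/Cl>>N#C[C@H:3]1[CH2:5][C:6](C(F)(F)F)=[CH:2][CH2:4][C@@H:8]1Cl` two new bonds are needed: C4-C8 forms and C5-C3 forms. The labelled atoms tell you where these ends sit. C4 is the methylene end of the vinyl group of the diene `[CH2:4]=[CH:2][C:6](=[CH2:5])C(F)(F)F`, and C5 is the methylene end attached to C6, the carbon that bears the trifluoromethyl group. In the alkene `N#C/[CH:3]=[CH:8]/Cl`, C8 carries the chlorine and C3 carries the cyano group. Alongside the new bonds, C4-C2 drops to a single bond, C6-C5 drops to a single bond and C8-C3 drops to a single bond, while C2-C6 rises to a double bond. The product `N#C[C@H]1CC(C(F)(F)F)=CC[C@@H]1Cl` is a cyclohexene with the cyano group and the chlorine on neighbouring carbons.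

At the saddle point the reacting atoms form a ring of six atoms, and its shape is endo.

Now your question can be put precisely. How high does this saddle point lie, and how does the number differ when the level is changed? A convention comes before any energy: the level is B3LYP-D3(BJ)/def2-SVP in the gas phase and the energies are given in electronic energy, unless something else is named; a barrier is counted from the separated molecules. The saddle point and the minima on both sides were optimised at that level; each other level is a single point on those structures.

For the geometry's own level the calculation finds a barrier of 13.8 kcal/mol in electronic energy above the separated molecules at B3LYP-D3(BJ)/def2-SVP in the gas phase. The product side gives a reaction energy in electronic energy between the separate, relaxed molecules of the two sides at B3LYP-D3(BJ)/def2-SVP in the gas phase that comes to -50.5 kcal/mol.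

Keep the basis set and change the functional. That yields a barrier of 12.0 kcal/mol in electronic energy above the separated molecules at PBE0-D3(BJ)/def2-SVP//B3LYP-D3(BJ)/def2-SVP in the gas phase. As for the shift, in electronic energy in the gas phase, the change from B3LYP-D3(BJ)/def2-SVP to PBE0-D3(BJ)/def2-SVP//B3LYP-D3(BJ)/def2-SVP lowers the barrier, counted from the separated molecules, by 1.7 kcal/mol. For the reaction as a whole this level has a reaction energy in electronic energy between the separate, relaxed molecules of the two sides at PBE0-D3(BJ)/def2-SVP//B3LYP-D3(BJ)/def2-SVP in the gas phase that comes to -60.5 kcal/mol.

The third level differs in both functional and basis set. Here the saddle point comes with a barrier of 21.9 kcal/mol in electronic energy above the separated molecules at ωB97X-D/def2-TZVP//B3LYP-D3(BJ)/def2-SVP in the gas phase. The whole reaction has a reaction energy in electronic energy between the separate, relaxed molecules of the two sides at ωB97X-D/def2-TZVP//B3LYP-D3(BJ)/def2-SVP in the gas phase that comes to -50.4 kcal/mol. Against the geometry's own level, in electronic energy in the gas phase, the change from B3LYP-D3(BJ)/def2-SVP to ωB97X-D/def2-TZVP//B3LYP-D3(BJ)/def2-SVP raises the barrier, counted from the separated molecules, by 8.2 kcal/mol.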